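The ring of atoms in which the bonds change can be read from the reaction as drawn: `C/[C:5](C1CC1)=[S+:9]\[O-:3].C[C:6]#[C:1]Br>>C[C@:5]1(C2CC2)[S:9][O:3][C:6](C)=[C:1]1Br`. At the saddle point the reacting atoms form a ring of five atoms: C5, S9 and O3 from the sulfine, C6 and C1 from the alkyne.

Which atoms does the sulfine bring? C5 carries a methyl group and a cyclopropyl group and stands double-bonded to S9. S9 carries O3 by a single bond, and as drawn S9 has a formal positive charge and O3 a formal negative one. The three atoms make a chain, with a carbon at one end and an oxygen at the other.

Which atoms does the alkyne bring? C6 and C1 are the two carbons of the triple bond. C6 carries a methyl group and C1 carries the bromine.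

Which end meets which? C5-C1 forms, so the carbon of the sulfine is joined to the carbon that bears bromine. O3-C6 forms, so the oxygen is joined to the carbon that bears the methyl group. Each new bond links one end of the chain to one end of the triple bond.

What becomes of the old bonds? C5-S9 drops to a single bond. C1-C6 drops to a double bond. S9-O3 is drawn single on both sides, and the product bears no formal charges.

What does the product look like? It holds a ring of five atoms, running C5, S9, O3, C6, C1 and back to C5. The one double bond of this ring lies between C6 and C1. Bromine stays on C1, and C6 keeps its methyl group and now carries O3 as well. C5 has four different neighbours, the methyl group, the cyclopropyl group, S9 and C1, which makes it a stereocentre. The cyclopropyl ring, three carbons as drawn, takes no part in the changes.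

No structure was relaxed in a solvent: each number there rests on single points at the gas-phase geometries and is set against the gas phase; energies are electronic, at B3LYP-D3(BJ)/def2-SVP, the barrier counted from the complex of the two partners; 0.5 kcal/mol or less counts as about the same.

The calculation gives this step a barrier of 21.6 kcal/mol in the gas phase.

For acetonitrile, the conductor-like model raises the barrier by 1.4 kcal/mol; SMD raises it by 0.8 kcal/mol.

For toluene, the conductor-like model raises the barrier by 0.7 kcal/mol; SMD raises it by 0.3 kcal/mol: the second counts as about the same as in the gas phase.

In the conductor-like model the barrier comes out 0.7 kcal/mol higher in acetonitrile than in toluene.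

By charge is meant the IAO charge.

The labelled atoms are C5, S9 and O3 of the sulfine and C6 and C1 of the alkyne; at them C5-C1 and O3-C6 form, C5-S9 drops to a single bond and C1-C6 drops to a double bond.

At the transition state the labelled atoms bear 0.29 e less charge, signs aside, than at the reactant end of the path.

Take 100 steps computed alike whose labelled atoms bear over 0.10 e less charge, signs aside, at the transition state: acetonitrile in the conductor-like model lowers the barrier in 30 of them, leaves it about the same in 35 and raises it in 35; this step is among the 35 with the higher barrier; in SMD acetonitrile raises this step's barrier.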